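Notes to self on a double hydrogen transfer. Start with what the drawings show. In `[OH:8][CH2:3][NH2:9]` the carbon C3 carries three things that matter: the hydroxyl oxygen O8 with its hydrogen H8, the hydrogen H3, and the amino nitrogen N9. In `N[N:5]=[CH2:6]` the methylene carbon C6 is doubly bonded to N5, and N5 bears an amino group. The products are `[NH2:9][CH:3]=[O:8]` and `[CH3:6][NH:5]N`. Four bonds to hydrogen are involved. C3-H3 breaks and H3-C6 forms. O8-H8 breaks and H8-N5 forms. C3-O8 rises to a double bond, and C6-N5 drops to a single bond. The reacting atoms C3, H3, C6, N5, H8 and O8 make up a ring of six atoms at the transition state.

What would one expect from the structures alone? The forecaster pictured H8 moving as a proton and H3 moving as a hydride. The forecaster reasoned that the proton shift would be the easy part, since N5 was thought to be basic and O8-H8 polarized. It reasoned, mistakenly, that the amino group on N5 should make that nitrogen a still better place for a proton; in fact a hydrazone's C=N nitrogen is generally less basic than a simple imine's. The hydride shift from C3 to C6 was expected to be the demanding part. The forecaster concluded that O8-H8 would stretch while H8 was still away from N5, so that O8-H8 would change before H8-N5. The whole path should then run in two stages through a single transition state, a proton-like shift and then the hydride shift. The forecaster judged that the transition state would sit midway along the path, and it guessed a barrier to go with that.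

Two conventions before following the path: bond orders are Wiberg bond orders in the IAO basis. Also, unless something else is named, an energy here is an electronic energy at B3LYP-D3(BJ)/def2-SVP in the gas phase, and a barrier is counted from the complex of the two partners.

Now along the path, from the reactant end. The thing to look at is where the two hydrogens stand between their old and new partners. The calculation finds that 24% into the stretch of the path in which the bonds change, the electronic energy at B3LYP-D3(BJ)/def2-SVP in the gas phase stands at 13.1 kcal/mol above the complex of the two partners; H3-C6 is 1.91 Å long (bond order 0.05), H8-N5 is 1.59 Å long (0.16), C3-H3 is 1.12 Å long (0.88), O8-H8 is 0.99 Å long (0.71).

Where is the top? According to the calculation, the transition state comes at 51% of the stretch of the path in which the bonds change. On its position: the blind forecast that the transition state would be central holds: judged by how far the bond changes have come, the transition state is central. For the two hydrogens at that point, O8-H8 and H8-N5 are about equally far along at the transition state, and at the transition state, C3-H3 and H3-C6 are about equally far along. Between the two pairs, H8-N5 is further along than H3-C6 at the transition state.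

On the sequence within the proton pair: the blind forecast that O8-H8 would change before H8-N5 along the path stays open: the calculation does not settle it. On the shape of the path: the forecast that the path would run in two stages does not hold: the path runs in one stage.

How high is the climb? The calculation gives a barrier of 32.2 kcal/mol in electronic energy above the complex of the two partners at B3LYP-D3(BJ)/def2-SVP in the gas phase. On the same geometries, a second level gives a barrier of 37.9 kcal/mol in electronic energy above the complex of the two partners at ωB97M-V/def2-TZVP//B3LYP-D3(BJ)/def2-SVP in the gas phase. On the height: the blind forecast of 28.0 kcal/mol for the barrier in electronic energy above the complex of the two partners at B3LYP-D3(BJ)/def2-SVP in the gas phase came out 4.2 kcal/mol too low.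

Finally the product end, where the same four bonds are worth checking again. The calculation finds that 97% into the stretch of the path in which the bonds change, the electronic energy at B3LYP-D3(BJ)/def2-SVP in the gas phase stands at -3.3 kcal/mol above the complex of the two partners; H3-C6 is 1.13 Å long (bond order 0.91), H8-N5 is 1.02 Å long (0.86), C3-H3 is 2.01 Å long (0.03), O8-H8 is 1.78 Å long (0.06).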